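`FC(F)[C:6]#[N+:5][S-:2].C/[N:4]=[CH:3]/CCC#N`

Both reactions start from the same molecule, `FC(F)[C:6]#[N+:5][S-:2]`, where S2 carries the formal negative charge, N5 the formal positive charge, and C6 a difluoromethyl group. In both, this molecule meets a second one with a methyl group on N4 and a double bond N4-C3. The cyanomethyl member is drawn as `FC(F)[C:6]#[N+:5][S-:2].C/[N:4]=[CH:3]/CCC#N>>C[N:4]1[C:6](C(F)F)=[N:5][S:2][C@@H:3]1CCC#N`, and the trifluoromethyl member as `FC(F)[C:6]#[N+:5][S-:2].C/[N:4]=[CH:3]/CC(F)(F)F>>C[N:4]1[C:6](C(F)F)=[N:5][S:2][C@@H:3]1CC(F)(F)F`. Two bonds form in each, C6-N4 and S2-C3, while N4-C3 drops to a single bond and C6-N5 drops from a triple to a double bond. The product is a five-membered ring.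

What differs between the two? C3 carries a methylene group in both, and this methylene carries the varied group: a trifluoromethyl group in `C/[N:4]=[CH:3]/CC(F)(F)F`, a cyanomethyl group in `C/[N:4]=[CH:3]/CCC#N`. The varied group stands on no atom that gains a bond, but on an atom next to one. A methylene lies between it and C3.

Does a change at that distance reach the barrier? Does it reach S2-C3, the new bond at the carbon that bears the chain? Does it reach C6-N4, the other new bond? Does each step end in the same place?

The barrier comes up for answer now. The setting, unless another is named: electronic energy, ωB97M-V/def2-TZVP//B3LYP-D3(BJ)/def2-SVP, the gas phase, with a barrier measured from the separated molecules. In the calculation, going from the trifluoromethyl member to the cyanomethyl member lowers the barrier in electronic energy above the separated molecules at ωB97M-V/def2-TZVP//B3LYP-D3(BJ)/def2-SVP in the gas phase by 1.1 kcal/mol, from 0.2 kcal/mol to -0.9 kcal/mol.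

What do the two transition states look like? The bond orders are of Wiberg's kind, in the IAO basis and the charges are IAO charges, at B3LYP-D3(BJ)/def2-SVP. The transition state is early in both members. How far has S2-C3 come in each member, and how far C6-N4? What charge sits on C3 and S2, and what charge on C6 and N4? How evenly do the two new bonds grow? Set side by side, the two members are about the same in the mean share of their change in bond order that the two forming bonds have made, the charge on C6, the charge on S2, the charge on N4, the charge on C3 and the synchronicity, all at the transition state.

Where does each step end, once the ring has closed? On the computed energies, the reaction energy in electronic energy between the separate, relaxed molecules of the two sides at ωB97M-V/def2-TZVP//B3LYP-D3(BJ)/def2-SVP in the gas phase for the trifluoromethyl member, -55.2 kcal/mol, is higher than that for the cyanomethyl member, -56.3 kcal/mol.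

And on the level of the geometries themselves, how do the two barriers stand? There the calculation has it that the barrier in electronic energy above the separated molecules at B3LYP-D3(BJ)/def2-SVP in the gas phase for the trifluoromethyl member, -4.9 kcal/mol, and that for the cyanomethyl member, -5.4 kcal/mol, are about the same.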